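How high is the barrier of this step, and how long is the new bond at its transition state?

Start with what the forecaster could see: the structures, the bonds that change, the level and the medium, and no number of the calculation. The step as drawn is `c1c(ccc(c1)/[C:3](C)=[NH+:8]/c1ccn(n1)[C@H]1C(C)(C)[C@@H]1c1cc(cc(c1)Cl)Cl)F.[c:5]1([cH:6]cc[nH:7]1)C.[O-]P(=O)(Oc1ccccc1)Oc1ccccc1>>Clc1cc(cc([C@@H]2[C@H](C2(C)C)n2ccc([NH:8][C@@:3](c3ccc(F)cc3)(C)[C@@H:6]3[C:5](C)=[NH+:7]C=C3)n2)c1)Cl.O=P(Oc1ccccc1)([O-])Oc1ccccc1`

In kind, the step is an addition of an indole or pyrrole to an iminium ion, with a phosphate beside both.

Now read the drawing. C6 of the pyrrole bonds to C3 of the substrate, so C3-C6 forms. C3-N8 drops to a single bond, C6-C5 drops to a single bond, and C5-N7 becomes double. The substrate carries its positive charge on N8, and the product carries it on N7. The diphenyl phosphate is drawn unchanged on both sides.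

From this alone the forecaster had to reason toward two numbers. The forecaster reasoned that the phosphate would organise the two partners and stabilise the developing charge. The forecaster judged C3 a fairly hindered electrophile. It reasoned that the fluorophenyl ring and the nitrogen on the pyrazole would stabilise the iminium and weaken its pull. Attack at the beta position of the pyrrole was expected to be less favourable than alpha attack. The forecaster reasoned that the pyrrole ring would lose its aromatic character, and that the phosphate would keep the ion pair comparatively low in energy. It therefore expected an uphill step, with a late transition state resembling the dearomatised cation. Some further cost was expected from tightening the assembly. For the new bond, the forecaster reasoned that a late transition state would draw C3 and C6 close, but that two heavily substituted carbons would hold them apart.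

Now to the calculation. The measure is gas-phase free energy (298 K, 1 atm, Grimme's treatment of low modes), from the starting minimum; at the reactant end the molecules form one complex.

OrbMol v2 (a neural network potential) provided coordinates and energies.

For this step the calculation arrives at a barrier that comes to 18.8 kcal/mol. The blind guess of 17.0 kcal/mol for the barrier lies 1.8 kcal/mol under the calculated value. One arrangement and conformer of the partners was followed, and a lower one is not ruled out.

The step as a whole carries a 15.6 kcal/mol reaction energy from the first minimum to the last, the products lying together as an ion pair.

Next, the bonds. GFN2-xTB yielded the bond orders, of Wiberg's kind.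

Around C3 the computation gives a bond order of 0.50 for C3-C6 in the transition structure, beside a bond order of 1.24 for C3-N8. In the pyrrole ring the same structure has a bond order of 1.18 for C6-C5 and a bond order of 1.46 for C5-N7.

That leaves the length of the new bond, where the optimised structures have C3-C6 of length 1.61 Å in the path's last minimum and C3-C6 at 1.92 Å at the saddle. The forecast of 2.05 Å for C3-C6 is 0.13 Å longer than the calculated value. The potential approximates ωB97M-V in def2-TZVPD. A fit to DFT on like steps raised the energy of the saddle point by four tenths of a kcal/mol. The drawing leaves out a hydrogen bond from a hydrogen on nitrogen of the substrate to a phosphoryl oxygen of the diphenyl phosphate, present at all three points. The drawing leaves out a hydrogen bond from a hydrogen on nitrogen of the 2-methylpyrrole to a phosphoryl oxygen of the diphenyl phosphate, present at all three points.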